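`O=[C:3]1[CH:5]=[C:9](c2ccncc2)[C@@H:6]1F>>O=[C:3]=[CH:5]/[C:9](c1ccncc1)=[CH:6]\F`

`O=[C:3]1[CH:5]=[C:9](OC(F)(F)F)[C@H:6]1F>>O=[C:3]=[CH:5]/[C:9](OC(F)(F)F)=[CH:6]\F`

The two reactions shown share their class: either one, taken from left to right as drawn, is an electrocyclic ring opening of a cyclobutenone to a vinylketene.

The 4-pyridyl member and the trifluoromethoxy member share the frame of the left-hand side: a four-membered ring of carbon atoms holding one ketone carbonyl, one ring double bond and one fluorine. The labels run round that ring as C3, C5, C9, C6. C3 carries the carbonyl oxygen, C5 carries one hydrogen, C9 carries the group that varies, and C6 carries fluorine and hydrogen. The right-hand side of each reaction is an open chain: oxygen doubly bonded to C3, C3 doubly bonded to C5, C5 singly bonded to C9, and C9 doubly bonded to C6, with fluorine on the chain end C6. The bond changes are the same for both members. C3-C6 breaks. C3-C5 rises to a double bond. C9-C6 rises to a double bond. C5-C9 drops to a single bond. The one group changed from member to member stands on C9 on both sides, directly on an atom whose bonds change. In the 4-pyridyl member it is a pyridine ring, joined through the carbon para to its nitrogen. In the trifluoromethoxy member it is the trifluoromethoxy group, joined through its oxygen.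

A reaction energy is, for both members, the difference between the reactant and the product, each at its lowest located minimum, left-hand side subtracted from right-hand side; the same structures, those optimised at B3LYP-D3(BJ)/def2-SVP, are used at both levels; gas phase and electronic energy are common to the four reaction energies; a difference of 1.0 kcal/mol or less is too close to call; above that, the lower reaction energy is the more negative or less positive one.

The 4-pyridyl member has a reaction energy of -3.9 kcal/mol at M06-2X/def2-TZVP, the trifluoromethoxy member one of -0.5 kcal/mol; the 4-pyridyl member's reaction energy is the lower of the two, by 3.4 kcal/mol.

Taken at ωB97M-V/def2-TZVP, the reaction energy is -1.3 kcal/mol in the 4-pyridyl member's case and 1.6 kcal/mol in the trifluoromethoxy member's: a difference of 2.9 kcal/mol, and the 4-pyridyl member lies lower.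

Subtracting the 4-pyridyl member's reaction energy from the trifluoromethoxy member's gives the energy of a formal exchange: the trifluoromethoxy member's reaction forwards, the 4-pyridyl member's backwards.

The 4-pyridyl member's reaction energy shifts by +2.6 kcal/mol between M06-2X/def2-TZVP and ωB97M-V/def2-TZVP; the trifluoromethoxy member's shifts by +2.1 kcal/mol: the difference goes from +3.4 kcal/mol to +2.9 kcal/mol, a change of 0.5 kcal/mol.

For this class the count runs over 350 pairs, which draw on 307 reactions: a pair's difference changes by a median of 0.3 kcal/mol, against 2.4 kcal/mol for a reaction energy alone, both as sizes; in eight pairs out of ten the change is 0.6 kcal/mol or less; 247 pairs can be ranked at M06-2X/def2-TZVP, and at ωB97M-V/def2-TZVP the ranking is unchanged in 229, reversed in none and lost, as too close, in 18; the pairs counted for the class include this pair.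

For one more pair from the class, the difference at M06-2X/def2-TZVP serves as the estimate at ωB97M-V/def2-TZVP, to within 0.6 kcal/mol eight times out of ten; the lower member stays the lower in 229 of 247 pairs that can be ranked; for a single reaction energy the median shift is 2.4 kcal/mol: at least twice a difference's 0.3 kcal/mol; agreement between the two settings is counted; the accuracy of either level is a separate matter.

Carried over unchanged, this pair's difference would be off by 0.5 kcal/mol, within the 0.6 kcal/mol allowed; and the 4-pyridyl member keeps the lower reaction energy from M06-2X/def2-TZVP to ωB97M-V/def2-TZVP.

How often such an estimate holds was counted on some computed cases of the class; for further cases it may hold less often.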